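The bonds to be made and broken are named by the atom labels in `Fc1ccccc1-c1cc[n:4]cc1.C[C:8](=[O:2])[O:6][OH:9]>>Fc1ccccc1-c1cc[n+:4]([O-:9])cc1.C[C:8]([OH:2])=[O:6]`. The step drawn here, read from left to right, is an oxidation of a pyridine at nitrogen to its N-oxide by a peracid. The first reactant is built on a six-membered ring with N4 as its one ring nitrogen; N4 is bonded to two ring carbons and carries no hydrogen. The ring carbon para to N4 bears a second six-membered ring, a benzene ring with one fluorine on the carbon next to the link between the two rings. The second reactant is peracetic acid: a methyl group stands on C8, C8 is double-bonded to O2 and single-bonded to O6, O6 is bonded to O9, and O9 ends the chain with H9. Both reactants are drawn without formal charges. N4-O9 forms and O9-O6 breaks, and O9 passes from O6 to N4. O9-H9 breaks and H9-O2 forms, and H9 passes from O9 to O2. C8-O2 drops to a single bond, and O6-C8 rises to a double bond. In the product of the ring, N4 is bonded to two ring carbons and O9 and carries a formal positive charge, while O9 has N4 as its one partner and carries a formal negative charge. The other product is acetic acid, in which O2 bears the former H9 and O6 is the carbonyl oxygen. Nothing was optimised in a solvent model: the gas-phase geometries are kept, and the energy in such a model is computed on them as they are; as its zero a barrier has the separated molecules; the level is B3LYP-D3(BJ)/def2-SVP throughout, and the kind of energy is electronic. For this step a barrier of 7.3 kcal/mol in a conductor-like polarizable continuum model of acetonitrile stands beside one of 8.7 kcal/mol in the SMD (solvation model based on density) continuum model of acetonitrile; that makes a shift of +1.4 kcal/mol. With 55 steps of this class counted, the barrier shifts by a median of +1.4 kcal/mol, in eight of ten steps by +0.9 kcal/mol to +1.7 kcal/mol; this step, itself counted, lies within that span. If a further step of this class is in question, its barrier in the conductor-like model of acetonitrile plus 1.4 kcal/mol stands for the one in the SMD model of acetonitrile, plus or minus 0.5 kcal/mol, the farthest that the span runs from its median; what the margin covers is the shift's spread among the counted steps, not a model's error. Put to this step, the rule gives 7.3 kcal/mol plus 1.4 kcal/mol, or 8.7 kcal/mol: to the tenth the barrier computed in the SMD model of acetonitrile; the barrier in the conductor-like model of acetonitrile, left as it is, lies 1.4 kcal/mol from the value computed in the SMD model of acetonitrile.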